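Bonds to keep track of in `CC(=O)N(C)[C:8]1=[CH:2][C@@H:7](C)[N:5]=[N:3][CH2:9]1>>CC(=O)N(C)[C:8](/[CH:2]=[CH:7]/C)=[CH2:9].[N:5]#[N:3]`: C7-N5 and C9-N3 have to break, and no two atoms that start apart get joined. The step drawn here, read from left to right, is a retro-Diels-Alder loss of dinitrogen from a 3,6-dihydropyridazine to a diene. Left side first: `CC(=O)N(C)[C:8]1=[CH:2][C@@H:7](C)[N:5]=[N:3][CH2:9]1` is a single six-membered ring with two adjacent nitrogens in it, and an amide hangs off the ring. N3 and N5 are doubly bonded to each other. C7 is the stereocentre: it carries a methyl group and one hydrogen, and it is bonded to N5. C9 is a methylene linking N3 to C8. C8 carries the amide nitrogen, which bears a methyl group and an acetyl group, and C8 is doubly bonded to C2, which has one hydrogen. The right side has two molecules. One is dinitrogen, `[N:5]#[N:3]`, where N3-N5 rises to a triple bond. The other is the open-chain diene `[CH2:9]=[C:8](/[CH:2]=[CH:7]/C)N(C)C(C)=O`. In it, C2-C8 drops to a single bond, while C7-C2 and C8-C9 each rise to a double bond. C9 is now a terminal methylene, with the amide nitrogen on its neighbour C8. C7 is no longer a stereocentre, and the C7-C2 double bond is drawn trans, with the methyl group opposite C8. Only the level of the energy changes: the geometries are those of B3LYP-D3(BJ)/def2-SVP; electronic energies in the gas phase are used throughout; by reaction energy is meant the difference between the separate, relaxed molecules of the two sides. This step's reaction energy is -33.1 kcal/mol at B3LYP-D3(BJ)/def2-SVP and -37.8 kcal/mol at ωB97M-V/def2-TZVP, a shift of -4.7 kcal/mol. In this class, with 345 steps counted, the same change of level shifts the reaction energy by -5.0 kcal/mol in the median, by -6.5 kcal/mol to -3.4 kcal/mol in eight of ten; among those counted, this step lies inside that span. For a further step of this class, the estimate of the reaction energy at ωB97M-V/def2-TZVP is the value at B3LYP-D3(BJ)/def2-SVP less 5.0 kcal/mol, allowing 1.6 kcal/mol (how far the span above reaches from its median); the margin is on the shift between the two levels alone, not on how accurate either level is. On this step: -33.1 kcal/mol less 5.0 kcal/mol gives -38.1 kcal/mol, where ωB97M-V/def2-TZVP gives -37.8 kcal/mol, 0.3 kcal/mol away, inside the margin.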